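In `CC(C)(C)[C:7]([S:2][CH2:6][CH:3]=[CH2:5])=[CH2:8]` the sulfur atom S2 links two unsaturated fragments. On one side it is bonded to C7, which bears the tert-butyl group and a double bond to the terminal methylene C8. On the other side it is bonded to the methylene C6 of an allyl group, whose C3 carries the double bond to the terminal C5. The product `CC(C)(C)[C:7](=[S:2])[CH2:8][CH2:5][CH:3]=[CH2:6]` shows what has to happen. C8-C5 forms and S2-C6 breaks. C7-S2 rises to a double bond, and so does C6-C3. C8-C7 drops to a single bond, and so does C3-C5. At the transition state the reacting atoms form a ring of six atoms in the boat shape.

The forecaster reasoned that the boat arrangement would cost extra energy against the chair. It reasoned that the long carbon-sulfur bond should be easy to stretch, so that the climb should be eased against that of the oxygen analogue. The tert-butyl group was expected to act mostly as a spectator. For the reaction energy, the forecaster argued that a weak carbon-sulfur pi bond would be a poor return for the carbon-carbon pi bond given up, so that the net gain should be small.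

An energy needs its convention: the level is ωB97M-V/def2-TZVP//B3LYP-D3(BJ)/def2-SVP in the gas phase and the energies are given in electronic energy, unless something else is named; a barrier is counted from the reactant at its lowest located minimum. For the saddle point the calculation gives a 31.6 kcal/mol barrier in electronic energy above the reactant at its lowest located minimum at ωB97M-V/def2-TZVP//B3LYP-D3(BJ)/def2-SVP in the gas phase. On the height of this climb, the blind forecast of 33.0 kcal/mol for the barrier in electronic energy above the reactant at its lowest located minimum at ωB97M-V/def2-TZVP//B3LYP-D3(BJ)/def2-SVP in the gas phase came out 1.4 kcal/mol too high, which counts as a hit. Between the two sides the computed result is a reaction energy of -4.3 kcal/mol in electronic energy between the separate, relaxed molecules of the two sides at ωB97M-V/def2-TZVP//B3LYP-D3(BJ)/def2-SVP in the gas phase. The blind forecast of -5.0 kcal/mol for the reaction energy in electronic energy between the separate, relaxed molecules of the two sides at ωB97M-V/def2-TZVP//B3LYP-D3(BJ)/def2-SVP in the gas phase came out 0.7 kcal/mol too low, which counts as a hit. The same saddle point can be quoted at several levels: with the saddle point and the minima on both sides kept as optimised at B3LYP-D3(BJ)/def2-SVP, the barrier in electronic energy above the reactant at its lowest located minimum in the gas phase comes to 23.3 kcal/mol at B3LYP-D3(BJ)/def2-SVP, 29.7 kcal/mol at ωB97X-D/def2-SVP, 31.4 kcal/mol at ωB97X-D/def2-TZVP and 31.6 kcal/mol at ωB97M-V/def2-TZVP. Against the level of the geometry, going from B3LYP-D3(BJ)/def2-SVP to ωB97X-D/def2-SVP//B3LYP-D3(BJ)/def2-SVP, in electronic energy in the gas phase, raises the barrier, counted from the reactant at its lowest located minimum, by 6.5 kcal/mol. With the other basis set, going from B3LYP-D3(BJ)/def2-SVP to ωB97X-D/def2-TZVP//B3LYP-D3(BJ)/def2-SVP, in electronic energy in the gas phase, raises the barrier, counted from the reactant at its lowest located minimum, by 8.1 kcal/mol.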